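What has to be known before any energy is worth asking for? To begin with, what stands where. In `[CH2:9]=[C:2](C#N)[CH:7]=[C:5]=N`, C2 carries the cyano group, the methylene end C9 and C7. C7 bears one hydrogen and is joined to C5, whose second double bond goes to a nitrogen bearing hydrogen. The carbons C9, C2, C7 and C5 make a chain of four, with the cyano group on an inner carbon and the nitrogen on the end carbon C5.

What must happen? `[H][H]` hands one hydrogen to each end of that chain: C9-Ha forms, C5-Hb forms and Hb-Ha breaks. In the same step, C7-C5 and C9-C2 each drop to a single bond, C2-C7 rises to a double bond, and `[H]/N=[CH:5]\[CH:7]=[C:2](/[CH3:9])C#N` results. At the saddle point, the reacting atoms Hb, Ha, C9, C2, C7 and C5 form a ring of six atoms.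

The saddle point and the minima on both sides were optimised at B3LYP-D3(BJ)/def2-SVP; every other level is a single point on those geometries. How high does this saddle point stand? How far does that number differ from level to level?

What follows is electronic energy at B3LYP-D3(BJ)/def2-SVP in the gas phase wherever nothing else is named, with each barrier counted from the separated molecules. The starting figure is a 27.2 kcal/mol barrier in electronic energy above the separated molecules at B3LYP-D3(BJ)/def2-SVP in the gas phase. What does a second level make of them? On those same geometries, the calculation gives a 33.8 kcal/mol barrier in electronic energy above the separated molecules at M06-2X/def2-TZVP//B3LYP-D3(BJ)/def2-SVP in the gas phase. And a third level? Here the calculation has a 32.7 kcal/mol barrier in electronic energy above the separated molecules at ωB97M-V/def2-TZVP//B3LYP-D3(BJ)/def2-SVP in the gas phase.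

How large is each gap to the starting figure? In electronic energy in the gas phase, the change from B3LYP-D3(BJ)/def2-SVP to M06-2X/def2-TZVP//B3LYP-D3(BJ)/def2-SVP raises the barrier, counted from the separated molecules, by 6.6 kcal/mol. Then the remaining level: in electronic energy in the gas phase, the change from B3LYP-D3(BJ)/def2-SVP to ωB97M-V/def2-TZVP//B3LYP-D3(BJ)/def2-SVP raises the barrier, counted from the separated molecules, by 5.6 kcal/mol.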